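`C/[N:2]=[N+:7](\C)[N-:6]C(=O)CC#N.C[C:9]#[CH:4]>>C[N:2]1[N:7](C)[N:6](C(=O)CC#N)[C:9](C)=[CH:4]1`

`C/[N:2]=[N+:7](\C)[N-:6]C(=O)CC#N.FC(F)[C:9]#[CH:4]>>C[N:2]1[N:7](C)[N:6](C(=O)CC#N)[C:9](C(F)F)=[CH:4]1`

As drawn, from left to right, either reaction is a 1,3-dipolar cycloaddition of an azimine to an alkyne.

The methyl member and the difluoromethyl member start from the same azimine, a chain of three nitrogen atoms. N2 carries a methyl group and is joined by a double bond to N7, which carries a second methyl group and the formal positive charge. N7 is joined by a single bond to N6, which carries the formal negative charge and a cyanoacetyl group: a carbonyl carbon bound to a methylene carbon that bears the cyano group. The partner in each reaction is a terminal alkyne with the triple bond C4-C9, where C4 bears the hydrogen and C9 bears the substituent.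

The same two bonds form in each reaction: N2-C4 joins one end of the azimine to the hydrogen-bearing alkyne carbon, and N6-C9 joins the other end to the substituted carbon. No bond breaks as drawn; N2-N7 drops to a single bond and C4-C9 drops to a double bond.

The one group that is changed stands on C9: a methyl group in the methyl member, a difluoromethyl group in the difluoromethyl member. It is bonded directly to an atom that gains a bond. Each product is a ring of five atoms, in the order N2, N7, N6, C9, C4, with no formal charge on any atom. N2 and N7 keep their methyl groups, N6 its cyanoacetyl group, C4 its hydrogen and C9 the changed group.

Which barrier is the lower is said only for gaps over 1.0 kcal/mol; the energies in both media rest on the geometries optimised in the gas phase; for either member a barrier is the height above the separated molecules; the kind of energy and the level stay the same throughout: electronic energy, at B3LYP-D3(BJ)/def2-SVP.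

In the gas phase, the methyl member has a barrier of 5.8 kcal/mol and the difluoromethyl member one of 2.0 kcal/mol; the gap is 3.8 kcal/mol, and the lower barrier is the difluoromethyl member's.

The barriers in a conductor-like polarizable continuum model of acetonitrile are 9.9 kcal/mol for the methyl member and 5.5 kcal/mol for the difluoromethyl member; between the two lies a gap of 4.4 kcal/mol, the difluoromethyl member being the lower.

Going from the gas phase to the conductor-like model of acetonitrile, the barrier of the methyl member moves by +4.1 kcal/mol, that of the difluoromethyl member by +3.5 kcal/mol; taken as the difluoromethyl member's barrier less the methyl member's, the gap is -3.8 kcal/mol in the gas phase and -4.4 kcal/mol in the conductor-like model of acetonitrile, a move of 0.6 kcal/mol.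

Across 354 counted pairs of 297 reactions in this class, a gap moves by 1.1 kcal/mol in the median where a barrier moves by 3.7 kcal/mol (sizes alone), and by 2.1 kcal/mol or less in eight pairs of ten; taken over the 213 pairs whose gap is called in the gas phase: the same order in the conductor-like model of acetonitrile in 173, the other order in 2, too close to call in 38; this pair is among those counted.

When a further pair of the class is taken up, the gap in the gas phase carries over to the conductor-like model of acetonitrile as it is, within 2.1 kcal/mol in eight cases of ten; a barrier by itself moves by 3.7 kcal/mol in the median, at least twice as far as a gap (1.1 kcal/mol); how true the continuum model is lies outside these numbers.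

For this pair the gap's move is 0.6 kcal/mol: within the 2.1 kcal/mol that covers eight cases of ten; the difluoromethyl member has the lower barrier in the gas phase and in the conductor-like model of acetonitrile alike: the order holds.

How often such an estimate holds was counted on some computed cases of the class; for further cases it may hold less often.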